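Exam question: for the reaction `C/[CH:7]=[N+:6](/C)[O-:5].CCC(=O)[C:4](C)=[CH2:1]>>CCC(=O)[C@:4]1(C)[O:5][N:6](C)[C@H:7](C)[CH2:1]1`, how high is the barrier and where on the path does the transition state lie?

Two bonds have to form, C7-C1 and O5-C4, while C7-N6 drops to a single bond and C1-C4 drops to a single bond. The nitrone `C/[CH:7]=[N+:6](/C)[O-:5]` holds the reacting atoms C7, N6 and O5 in a row: C7 bears a methyl group and a hydrogen, N6 bears a methyl group and a formal positive charge, and O5 bears a formal negative charge. The alkene `CCC(=O)[C:4](C)=[CH2:1]` has a methylene end at C1, and its other end, C4, bears a methyl group and a propanoyl group. C7 joins C1 and O5 joins C4, so a ring closes through O5, N6, C7, C1 and C4. The drawn product `CCC(=O)[C@@:4]1(C)[CH2:1][C@@H:7](C)[N:6](C)[O:5]1` has a five-membered ring of one oxygen, one nitrogen and three carbons. In it, C4 and C7 each carry a methyl group, C4 keeps the propanoyl group, O5 stays bonded to N6, and the formal charges on N6 and O5 are gone.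

The step drawn here, read from left to right, is a 1,3-dipolar cycloaddition of a nitrone to an alkene.

The transition state of this path is exo, with propanoyl as the reference group, and s-cis, with the oxygen of the carbonyl group on C4 on the same side of its bond to C4 as the double bond C1-C4.

The numbers need a common footing. Energies are given in electronic energy at B3LYP-D3(BJ)/def2-SVP in the gas phase and a barrier is counted from the complex of the two partners, unless something else is named. Bond orders are Wiberg bond orders in the IAO basis.

Take C7 with C1 and O5 with C4 along the way: once 25% of the stretch of the path in which the bonds change lies behind, the electronic energy at B3LYP-D3(BJ)/def2-SVP in the gas phase has come to 12.5 kcal/mol above the complex of the two partners; C7-C1 measures 2.37 Å (bond order 0.19), O5-C4 measures 2.42 Å (0.12).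

Where does the transition state lie? The transition state is reached at 45% of the stretch of the path in which the bonds change.

How high does it stand? The climb comes out as a barrier of 16.3 kcal/mol in electronic energy above the complex of the two partners at B3LYP-D3(BJ)/def2-SVP in the gas phase. Beside it stands a barrier of 20.7 kcal/mol in electronic energy above the complex of the two partners at ωB97M-V/def2-TZVP//B3LYP-D3(BJ)/def2-SVP in the gas phase.

Is the transition state early or late by its bond orders? At the transition state the two forming bonds stand, on average, at 39% of their change in bond order; under 40% counts as early and over 60% as late, so it is early; the per cent of the stretch measures something else, the place on the way. The path runs in one stage.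

Past the transition state, C7 with C1 and O5 with C4 are again the pairs to watch: once 98% of the stretch of the path in which the bonds change lies behind, the electronic energy at B3LYP-D3(BJ)/def2-SVP in the gas phase has come to 10.1 kcal/mol below the complex of the two partners; C7-C1 measures 1.57 Å (bond order 0.96), O5-C4 measures 1.59 Å (0.83).

The point at 98% of that stretch is not the path's end: its energy stands 6.7 kcal/mol above the minimum at the product end of the path. The step has a reaction energy of -16.8 kcal/mol in electronic energy between the minima at the two ends of the path at B3LYP-D3(BJ)/def2-SVP in the gas phase.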